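Exam question: how high is the barrier of the step below at each level of theory, and how far does each level stand from the level at which the geometry was found?

In `Clc1ccccc1[N:3]=[N+:7]=[N-:8].CS(=O)(=O)/[CH:5]=[CH:9]/C>>CS(=O)(=O)[C@H:5]1[N:8]=[N:7][N:3](c2ccccc2Cl)[C@@H:9]1C`, N3 of the azide carries the chlorophenyl ring, with the chlorine on the ring carbon next to the one bonded to N3; N8 is the terminal nitrogen and N7 stands between the two. On the other molecule, C5 bears the methylsulfonyl group and C9 bears the methyl group. N3-C9 forms, N8-C5 forms, and C9-C5 and N3-N7 each drop to a single bond. The product is a five-membered ring of N3, N7, N8, C5 and C9, in which the chlorophenyl ring stays on N3, the methylsulfonyl group on C5 and the methyl group on C9.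

The step drawn here, read from left to right, is a 1,3-dipolar cycloaddition of an azide to an alkene.

The saddle point and the minima on both sides were optimised at B3LYP-D3(BJ)/def2-SVP, and every other level is a single point on those geometries. How high does the saddle point stand at the level of its optimisation? What does each of the other levels give? Here the level is B3LYP-D3(BJ)/def2-SVP in the gas phase, energies are told in electronic energy and a barrier is measured from the separated molecules, save where something else is named.

The starting value is a barrier of 9.2 kcal/mol at B3LYP-D3(BJ)/def2-SVP in the gas phase, in electronic energy, above the separated molecules. The single points open with a barrier of 18.4 kcal/mol at B3LYP/6-31G(d)//B3LYP-D3(BJ)/def2-SVP in the gas phase, in electronic energy, above the separated molecules. Beside it stands a barrier of 8.2 kcal/mol at B3LYP-D3(BJ)/6-31G(d)//B3LYP-D3(BJ)/def2-SVP in the gas phase, in electronic energy, above the separated molecules. The third entry is a barrier of 13.4 kcal/mol at B3LYP-D3(BJ)/def2-TZVP//B3LYP-D3(BJ)/def2-SVP in the gas phase, in electronic energy, above the separated molecules. The calculation then adds a barrier of 13.4 kcal/mol at M06-2X/6-31G(d)//B3LYP-D3(BJ)/def2-SVP in the gas phase, in electronic energy, above the separated molecules. The series closes with a barrier of 13.9 kcal/mol at M06-2X/6-311+G(d,p)//B3LYP-D3(BJ)/def2-SVP in the gas phase, in electronic energy, above the separated molecules.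

What about the energy of the whole step, from the two separate molecules to the ring? The geometry's own level comes first, with a reaction energy of -31.4 kcal/mol at B3LYP-D3(BJ)/def2-SVP in the gas phase, in electronic energy, between the separate, relaxed molecules of the two sides. The single points, in the same sequence, begin with a reaction energy of -21.3 kcal/mol at B3LYP/6-31G(d)//B3LYP-D3(BJ)/def2-SVP in the gas phase, in electronic energy, between the separate, relaxed molecules of the two sides. The second of them is a reaction energy of -31.4 kcal/mol at B3LYP-D3(BJ)/6-31G(d)//B3LYP-D3(BJ)/def2-SVP in the gas phase, in electronic energy, between the separate, relaxed molecules of the two sides. The third is a reaction energy of -23.4 kcal/mol at B3LYP-D3(BJ)/def2-TZVP//B3LYP-D3(BJ)/def2-SVP in the gas phase, in electronic energy, between the separate, relaxed molecules of the two sides. The fourth is a reaction energy of -35.7 kcal/mol at M06-2X/6-31G(d)//B3LYP-D3(BJ)/def2-SVP in the gas phase, in electronic energy, between the separate, relaxed molecules of the two sides. The fifth is a reaction energy of -34.0 kcal/mol at M06-2X/6-311+G(d,p)//B3LYP-D3(BJ)/def2-SVP in the gas phase, in electronic energy, between the separate, relaxed molecules of the two sides.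

That leaves the second half of the question: how far does the barrier at each level stand from the barrier at the level of the optimisation? The levels come in the same sequence as before.

Going from B3LYP-D3(BJ)/def2-SVP to B3LYP/6-31G(d)//B3LYP-D3(BJ)/def2-SVP, in electronic energy in the gas phase, raises the barrier, counted from the separated molecules, by 9.2 kcal/mol. With the basis set changed and the dispersion correction kept in the name of the level, the answer reads differently: going from B3LYP-D3(BJ)/def2-SVP to B3LYP-D3(BJ)/def2-TZVP//B3LYP-D3(BJ)/def2-SVP, in electronic energy in the gas phase, raises the barrier, counted from the separated molecules, by 4.2 kcal/mol. Now the two remaining levels, taken one basis set after the other. Going from B3LYP-D3(BJ)/def2-SVP to M06-2X/6-31G(d)//B3LYP-D3(BJ)/def2-SVP, in electronic energy in the gas phase, raises the barrier, counted from the separated molecules, by 4.2 kcal/mol. For the last level of the set, going from B3LYP-D3(BJ)/def2-SVP to M06-2X/6-311+G(d,p)//B3LYP-D3(BJ)/def2-SVP, in electronic energy in the gas phase, raises the barrier, counted from the separated molecules, by 4.7 kcal/mol.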